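`O=[C:2]=[CH:6]Br.FC(F)[CH:4]=[O:9]>>O=[C:2]1[C@H:6](Br)[C@@H:4](C(F)F)[O:9]1`

`O=[C:2]=[CH:6]Br.Fc1cc(F)cc([CH:4]=[O:9])c1>>O=[C:2]1[C@@H:6](Br)[C@H:4](c2cc(F)cc(F)c2)[O:9]1`

As drawn, from left to right, either reaction is a [2+2] cycloaddition of a ketene with a carbonyl compound to a beta-lactone.

The single change between the two structures is the group on C4: the difluoromethyl member carries a difluoromethyl group there, and the 3,5-difluorophenyl member carries a 3,5-difluorophenyl group, a benzene ring bonded to C4 through one ring carbon. Everything else in the drawing is common to both. The ketene is bromoketene in each case: C2 bears the ketene oxygen and is double-bonded to C6, and C6 bears a bromine and a hydrogen. Its partner is an aldehyde, difluoroacetaldehyde in the difluoromethyl member and a benzaldehyde with two ring fluorines in the 3,5-difluorophenyl member. In each aldehyde, C4 is the carbonyl carbon, double-bonded to O9 and bearing one hydrogen. Two bonds form in both reactions: C6-C4 and C2-O9. In the same step, C6-C2 drops to a single bond, and so does C4-O9. The varied group is attached directly to a reacting atom, C4, which is one end of the new C6-C4 bond. Each product is a beta-lactone, a four-membered ring. Within that ring, C2 is the carbonyl carbon bonded to O9, C6 bears the bromine, and C4 bears the varied group.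

A gap is called only where it is larger than 1.0 kcal/mol; either member's barrier starts from the separated molecules; the numbers compared are electronic energies in the gas phase; both levels use one set of geometries, optimised at B3LYP-D3(BJ)/def2-SVP. The difluoromethyl member comes to a barrier of 18.2 kcal/mol at B3LYP/def2-SVP, the 3,5-difluorophenyl member to one of 16.1 kcal/mol: the two lie 2.1 kcal/mol apart, and the 3,5-difluorophenyl member has the lower barrier. At B3LYP-D3(BJ)/def2-SVP the barrier is 13.2 kcal/mol for the difluoromethyl member and 11.6 kcal/mol for the 3,5-difluorophenyl member: the 3,5-difluorophenyl member has the lower barrier, by 1.6 kcal/mol. With the change of level the difluoromethyl member's barrier moves by -5.0 kcal/mol and the 3,5-difluorophenyl member's by -4.5 kcal/mol; the 3,5-difluorophenyl member's barrier less the difluoromethyl member's makes a gap of -2.1 kcal/mol before the change and of -1.6 kcal/mol after, a move of 0.5 kcal/mol. Among 461 counted pairs that 357 reactions of the class form, the sizes of the moves have these medians: 5.6 kcal/mol for a barrier, 0.7 kcal/mol for a gap; for eight of ten gaps the move is 1.4 kcal/mol or less; where the gap is called at B3LYP/def2-SVP, in 356 pairs, the order holds at B3LYP-D3(BJ)/def2-SVP in 318, turns in 1 and is too close to call in 37; this pair is one of those counted. Where a further pair of the class comes in, the gap at B3LYP-D3(BJ)/def2-SVP is usually found within 1.4 kcal/mol of the gap at B3LYP/def2-SVP; against a gap's 0.7 kcal/mol, a barrier's own median move is 5.6 kcal/mol: twice as much or more; none of these numbers says how accurate either level is. Here the gap moves by 0.5 kcal/mol, which is within the allowance of 1.4 kcal/mol; the 3,5-difluorophenyl member has the lower barrier at B3LYP/def2-SVP and at B3LYP-D3(BJ)/def2-SVP alike: the order holds.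

How often such an estimate holds was counted on some computed cases of the class; for further cases it may hold less often.

On the same geometries the more reliable ωB97M-V/def2-TZVP gives barriers of 17.3 kcal/mol for the difluoromethyl member and 18.4 kcal/mol for the 3,5-difluorophenyl member. By those values the difluoromethyl member has the lower barrier, the reverse of the order found above.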